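In `c1cncc([C:9]([CH2:7][CH2:4][CH:3]=[CH2:1])=[CH2:6])c1>>c1cncc([C:9](=[CH2:7])[CH2:6][CH2:1][CH:3]=[CH2:4])c1`, the bond to be made is C1-C6 and the bond to be broken is C4-C7. The step drawn here, read from left to right, is a Cope rearrangement. The reactant is an open chain of six carbons, running C6, C9, C7, C4, C3, C1, with a double bond at each end and two methylene carbons, C7 and C4, in the middle. C9 carries the one substituent of that chain, a pyridine ring attached through the ring carbon meta to the ring nitrogen. C3 bears a single hydrogen, and C1, C4, C6 and C7 each bear two hydrogens. The two atoms that become bonded, C1 and C6, are the terminal methylene carbons of the chain. The two atoms that part, C4 and C7, are neighbours at its centre. Four further bonds between the reacting atoms change their order: C1-C3 drops to a single bond, C9-C6 drops to a single bond, C3-C4 rises to a double bond and C7-C9 rises to a double bond. No bond of the pyridine ring changes. At the saddle point the reacting atoms form a ring of six atoms, with the shape of a boat. In the product, C1 and C6 are the two methylene carbons at the centre of a new chain, C4 is a terminal methylene carbon on C3, and C7 is a terminal methylene carbon on C9, which keeps the pyridine ring. The product has the constitution of the reactant, with the labels exchanged. Electronic energies in the gas phase, barriers from the reactant at its lowest located minimum; both levels on geometries from B3LYP-D3(BJ)/def2-SVP. -3.4 kcal/mol: by so much this step's barrier moves from B3LYP/def2-SVP, 41.1 kcal/mol, to B3LYP-D3(BJ)/def2-SVP, 37.7 kcal/mol. For that change the class's median is -2.6 kcal/mol over 506 steps computed alike; eight of ten lie between -5.0 kcal/mol and -1.6 kcal/mol; this step lies inside that span. Add the class's median to a barrier at B3LYP/def2-SVP: in eight of ten or more of these steps the sum lay within 2.4 kcal/mol of the barrier at B3LYP-D3(BJ)/def2-SVP; on a next step of the class allow for as much. Held against this step: the sum, 38.5 kcal/mol, lies 0.8 kcal/mol from the barrier at B3LYP-D3(BJ)/def2-SVP, 37.7 kcal/mol: inside the allowance.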